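`CC(C)/[CH:2]=[S+:7]/[O-:4].COC(OC)[C:5]#[CH:9]`

Bonds to track between C2, S7, O4, C5 and C9, in the reaction as drawn: `CC(C)/[CH:2]=[S+:7]/[O-:4].COC(OC)[C:5]#[CH:9]>>COC(OC)[C:5]1=[CH:9][O:4][S:7][C@H:2]1C(C)C`. As drawn, from left to right, this step is a 1,3-dipolar cycloaddition of a sulfine (a thiocarbonyl oxide) to an alkyne.

Two bonds form: C2-C5 and O4-C9. C2-S7 drops to a single bond, and C5-C9 drops to a double bond.

Note to self on the sulfine: it is a three-atom unit, with C2 double-bonded to S7 and S7 single-bonded to O4. The formal plus charge sits on S7, the formal minus charge on O4. C2 carries one hydrogen and an isopropyl group, and the drawing puts that isopropyl group and O4 on opposite sides of the C2-S7 double bond. S7 has no substituent beyond C2 and O4, and O4 is bonded to S7 alone.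

The other partner is a terminal alkyne, with C5 triple-bonded to C9. C9 carries one hydrogen. C5 carries a dimethoxymethyl group: one carbon bearing two methoxy groups and a hydrogen, and that carbon is outside the bonds that change. The two alkyne carbons are therefore different: the substituted C5 meets the carbon end of the sulfine, C2, and the unsubstituted C9 meets its oxygen end, O4.

New in the product: a five-membered ring of C2, C5, C9, O4 and S7, with the formal charges gone. C2 is a stereocentre, drawn as one configuration, and C5 and C9 make up the double bond of the ring, with the dimethoxymethyl group still on C5.

Geometries from B3LYP-D3(BJ)/def2-SVP; on them electronic energies in the gas phase, barriers from the separated molecules. 19.9 kcal/mol at M06-2X/def2-TZVP, 19.6 kcal/mol at ωB97M-V/def2-TZVP: this step's barrier moves by -0.3 kcal/mol between the two. Of its class 511 steps are computed alike: for them that move has a median of -0.5 kcal/mol, and eight of ten lie between -1.1 kcal/mol and +0.2 kcal/mol: this step lies inside that span. The class's median move, -0.5 kcal/mol, is small: what counts on a next step of this class computed alike is the allowance: the barrier at M06-2X/def2-TZVP with the median added came within 0.7 kcal/mol of the barrier at ωB97M-V/def2-TZVP in eight of ten or more of these steps. Held against this step: the sum, 19.4 kcal/mol, lies 0.2 kcal/mol from the barrier at ωB97M-V/def2-TZVP, 19.6 kcal/mol: inside the allowance.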